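`C[N@H+:1](CC#N)[BH3-:8].C1CC[C:7](=[O:6])C1`

Bonds to track, by label: H1-O6 and H8-C7 to make, H1-N1 and B8-H8 to break, all in `C[N@H+:1](CC#N)[BH3-:8].C1CC[C:7](=[O:6])C1>>C[N:1](CC#N)[BH2:8].C1CC[CH:7]([OH:6])C1`. The step drawn here, read from left to right, is a transfer of two hydrogens from an amine borane to a carbonyl group. Note to self, start with the amine borane: overall neutral, but drawn with two formal charges, plus on N1 and minus on B8. N1 carries four groups: a methyl group, a cyanomethyl group, H1 and B8. B8 carries three hydrogens, and H8 is one of them. The partner is cyclopentanone, a ring of five carbons with C7 as its carbonyl carbon, doubly bonded to O6 and flanked by two methylene groups. H8 passes from B8 to C7 and H1 from N1 to O6, and C7-O6 drops to a single bond. The two hydrogens start on neighbouring atoms, N1 and B8, and end on neighbouring atoms, C7 and O6. New in the products: C7 is a saturated ring carbon bearing the former H8 and a hydroxyl group, whose hydrogen is H1, in cyclopentanol; N1 and B8 carry no formal charge, N1 has three neighbours, and B8 bears two hydrogens. B3LYP-D3(BJ)/def2-SVP, gas phase, for energies, geometries and harmonic frequencies alike; in this class two molecules meet at the saddle point, and both barriers count from the separated molecules. No vibration is ever at rest; what all of them keep at absolute zero is the zero-point energy, and its change enters the barrier. A barrier of 3.0 kcal/mol with zero-point energy stands beside this step's electronic barrier of 4.7 kcal/mol: the correction is -1.7 kcal/mol. 45 of this class's steps give a median correction of -1.1 kcal/mol; their middle four fifths span -1.4 kcal/mol to -0.5 kcal/mol; the step told here lies under that range. Taking 1.1 kcal/mol off the electronic barrier of each of these steps gave the one with zero-point energy to within 0.6 kcal/mol in at least four cases in five: the margin to keep. On this step the rule predicts 3.6 kcal/mol, the calculation finds 3.0 kcal/mol, 0.6 kcal/mol away, inside the margin; the margin is the greater distance from the median to an end of the range, so a step past the end nearer the median may still fall inside it.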